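Which bonds change in this step, and what can I carry from its barrier to a further step of the same class?

Let us take it slowly, starting from the groups in the drawing: `C[S@@:9](=[O:1])[CH2:4][CH2:7]c1c(F)c(F)c(F)c(F)c1F>>C[S:9][OH:1].Fc1c(F)c(F)c([CH:7]=[CH2:4])c(F)c1F`.

As drawn, from left to right, this step is a sulfoxide syn elimination.

Begin on the left. S9 has three partners: a methyl group, O1 through a bond drawn double, and the methylene carbon C4. The drawing specifies the configuration at S9. C4 is joined to C7, and C7 carries H7, one further hydrogen and a benzene ring. That ring has six carbons, and a fluorine stands on each of the five ring carbons that do not bear C7. Along the chain, C7 is the next carbon but one from S9, and H7 on C7 is the hydrogen that the oxygen O1 on S9 takes up.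

Now read across to the right. H7 passes from C7 to O1: H7-C7 breaks and H7-O1 forms. C4-S9 breaks in the same step, and C7-C4 rises to a double bond. Two molecules stand on the right. One holds S9 with its methyl group and O1, which now bears the former H7, and its sulfur-oxygen bond is drawn single. The other is an alkene with C4 as its methylene end and C7 bearing the fluorinated ring and one hydrogen.

All barriers rest on electronic energies from B3LYP-D3(BJ)/def2-SVP; as its zero a barrier has the reactant at its lowest located minimum; every structure stays as optimised in the gas phase; a solvent model changes the energy alone.

From a conductor-like polarizable continuum model of acetonitrile to the SMD (solvation model based on density) continuum model of acetonitrile this step's barrier goes from 24.3 kcal/mol to 23.7 kcal/mol, a shift of -0.6 kcal/mol with the change of model.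

Across the 96 steps counted in this class, the median shift of the barrier is -0.8 kcal/mol; eight of ten lie between -1.0 kcal/mol and -0.4 kcal/mol; this step, itself counted, lies within that span.

When a further step of the class is taken up, the estimate of the barrier in the SMD model of acetonitrile is the value in the conductor-like model of acetonitrile less 0.8 kcal/mol, the margin being 0.4 kcal/mol, the span's greatest distance from the median; the margin is as wide as the shift scatters in the class and says nothing of a model's accuracy.

Carried out on this step, the rule gives 24.3 kcal/mol less 0.8 kcal/mol, that is 23.5 kcal/mol; the calculation in the SMD model of acetonitrile gives 23.7 kcal/mol; the two lie 0.2 kcal/mol apart, inside the margin; had nothing been taken off, 0.6 kcal/mol would lie between the two. The def2-SVP basis is too small for the bonds of oxidised sulfur. On the same geometries the more reliable ωB97M-V/def2-TZVP puts this step's gas-phase barrier 11.4 kcal/mol higher than B3LYP-D3(BJ)/def2-SVP does.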